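`C[C:1]#[N+:2][CH2-:7].C[C:4]#[C:5]c1ccccn1>>C[C:1]1=[N:2][CH2:7][C:5](c2ccccn2)=[C:4]1C`

`[CH:1]#[N+:2][CH2-:7].C[C:4]#[C:5]c1ccccn1>>C[C:4]1=[C:5](c2ccccn2)[CH2:7][N:2]=[CH:1]1`

The two reactions shown share their class: either one, taken from left to right as drawn, is a 1,3-dipolar cycloaddition of a nitrile ylide to an alkyne.

The single change between the two structures is the group on C1: a methyl group in the methyl member, a hydrogen atom in the hydrogen member. On the left-hand side of each reaction stand two molecules. One is the nitrile ylide, in which C1 is triply bonded to N2 and N2 is singly bonded to C7; N2 carries a positive formal charge and C7, a methylene end, a negative one. The other is the alkyne of both members, with a triple bond C4-C5, a methyl group on C4 and a pyridine ring on C5. On the right-hand side of each reaction stands one molecule, with a five-membered ring that contains one nitrogen atom. This ring has two bonds that the left-hand side lacks: C1-C4 and C7-C5. No bond between two atoms is gone. C4-C5 is a double bond on the right-hand side, and the carbon-nitrogen triple bond of the ylide is a ring double bond there; the formal charges are gone. The changed group sits directly on C1, an atom whose bonds change, on both sides of each reaction.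

Two reaction energies within 1.0 kcal/mol of each other are too close to call; otherwise the more negative one is named as the lower; both reaction energies are defined alike: the difference between the separate, relaxed molecules of the two sides, with the left-hand side subtracted; neither the kind of energy nor the level changes: each number is an electronic reaction energy at B3LYP-D3(BJ)/def2-SVP; reactants and products keep their gas-phase structures, and the solvent model is applied to these in a single-point calculation. The methyl member has a reaction energy of -94.8 kcal/mol in the gas phase, the hydrogen member one of -93.6 kcal/mol: a difference of 1.2 kcal/mol, and the methyl member lies lower. The methyl member's reaction energy in a conductor-like polarizable continuum model of acetonitrile amounts to -92.9 kcal/mol, the hydrogen member's to -91.2 kcal/mol, so that the methyl member lies 1.7 kcal/mol lower. Run the hydrogen member's reaction forwards and the methyl member's backwards, on paper: the energy of that exchange is the hydrogen member's reaction energy less the methyl member's. Between the gas phase and the conductor-like model of acetonitrile the shifts in reaction energy are +1.9 kcal/mol for the methyl member, +2.4 kcal/mol for the hydrogen member; that takes the difference from +1.2 kcal/mol to +1.7 kcal/mol: a change of 0.5 kcal/mol. For 175 pairs from 187 reactions of the class, the median sizes are 1.0 kcal/mol for the shift of a reaction energy and 0.3 kcal/mol for the change of a difference; in eight pairs out of ten the change stays at 0.6 kcal/mol or less; 99 pairs can be ranked in the gas phase, and in the conductor-like model of acetonitrile the ranking is unchanged in 87, reversed in none and lost, as too close, in 12; that count includes this pair. If the pair is a new one of this class, take the difference in the conductor-like model of acetonitrile to be its value in the gas phase: within 0.6 kcal/mol of that value eight times out of ten; of the 99 ranked pairs the ranking survives in 87; single reaction energies are shifted at least twice as much, 1.0 kcal/mol against 0.3 kcal/mol in the median; the 0.6 kcal/mol reflects how the differences scatter, not how accurate the continuum model is. Carried over unchanged, this pair's difference would be off by 0.5 kcal/mol, within the 0.6 kcal/mol allowed; the ranking is the same both times: the methyl member lies lower in the gas phase and in the conductor-like model of acetonitrile.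

How often such an estimate holds was counted on some computed cases of the class; for further cases it may hold less often.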